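Both reactions start from the same molecule, `CC[N+:6](=[CH2:4])[O-:9]`. In it N6 carries an ethyl group, a double bond to the methylene carbon C4 and the formally negative oxygen O9. The partner is a terminal alkyne in each case, as drawn in `CC[N+:6](=[CH2:4])[O-:9].COC(=O)OC[C:3]#[CH:7]>>CC[N:6]1[CH2:4][CH:7]=[C:3](COC(=O)OC)[O:9]1` for the methoxycarbonyloxy member and in `CC[N+:6](=[CH2:4])[O-:9].CCOC[C:3]#[CH:7]>>CCOC[C:3]1=[CH:7][CH2:4][N:6](CC)[O:9]1` for the ethoxy member. At the reacting atoms the two drawings agree: C7 carries a hydrogen and C3 carries a methylene group. That methylene bears an oxygen in both members. The difference begins one atom beyond this oxygen, where the ethoxy member has an ethyl group and the methoxycarbonyloxy member has a methoxycarbonyl group. The change therefore sits further off, on no atom that gains a bond and on no atom next to one.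

Which bonds must change? Two bonds form, C4-C7 and O9-C3. The atoms C4, C7, C3, O9 and N6 then make up a ring of five atoms in both products. C4-N6 drops to a single bond, and C7-C3 is drawn triple in the alkyne and double in the product.

What should so remote a change do to the barrier? The forecaster reasoned that only inductive and through-space effects would reach the triple bond. It argued that a withdrawing group on the carbon beside the alkyne should lower the barrier somewhat. It thought that the carbonate oxygen would withdraw more strongly than a simple ether oxygen. It also judged that the intervening methylene would weaken this effect strongly. The forecaster concluded that the methoxycarbonyloxy member would have the slightly lower barrier and that the two barriers would be effectively the same.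

Read every energy as electronic energy at ωB97M-V/def2-TZVP on geometries from B3LYP-D3(BJ)/def2-SVP in the gas phase unless the sentence names something else, and every barrier as measured from the separated molecules. The blind forecast that the two barriers would come out about the same does not hold: the barrier in electronic energy above the separated molecules at ωB97M-V/def2-TZVP//B3LYP-D3(BJ)/def2-SVP in the gas phase for the ethoxy member, 12.5 kcal/mol, is higher than that for the methoxycarbonyloxy member, 9.6 kcal/mol. As for the size of the difference, the blind forecast of 0.6 kcal/mol for the gap between the two barriers in electronic energy above the separated molecules at ωB97M-V/def2-TZVP//B3LYP-D3(BJ)/def2-SVP in the gas phase came out 2.3 kcal/mol too small.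

Read from the ethoxy member, the barrier in electronic energy above the separated molecules at ωB97M-V/def2-TZVP//B3LYP-D3(BJ)/def2-SVP in the gas phase of the ethoxy member lies 2.9 kcal/mol above that of the methoxycarbonyloxy member.

What do the two transition states look like? Bond orders are Wiberg bond orders in the IAO basis, at B3LYP-D3(BJ)/def2-SVP. The side chain hangs on C3, and O9-C3 is the forming bond at that atom. C4-C7 stands at the other end of the alkyne, on C7. How far has each come in each member? The two members are about the same in the mean share of their change in bond order that the two forming bonds have made, the share of its change in bond order that C4-C7 has made, the share of its change in bond order that O9-C3 has made and the synchronicity, all at the transition state. The transition state is early in both members.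

Where does the step end? The reaction energy in electronic energy between the separate, relaxed molecules of the two sides at ωB97M-V/def2-TZVP//B3LYP-D3(BJ)/def2-SVP in the gas phase for the ethoxy member, -51.3 kcal/mol, is higher than that for the methoxycarbonyloxy member, -52.7 kcal/mol.

And how much of the effect on the barrier hangs on the energy method? For the same two transition states, the barrier in electronic energy above the separated molecules at B3LYP-D3(BJ)/def2-SVP in the gas phase for the methoxycarbonyloxy member, 4.0 kcal/mol, is lower than that for the ethoxy member, 7.0 kcal/mol.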